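Take the reaction as drawn, `[CH:5]#[N+:1][CH2-:4].NC(=O)[CH:6]=[CH2:8]>>NC(=O)[C@@H:6]1[CH:5]=[N:1][CH2:4][CH2:8]1`, and look at what sits on the atoms that react. In the first molecule, C5 carries one hydrogen, C4 is a methylene end, and N1 stands between them; in the second, C6 carries the amide group and one hydrogen, and C8 is a methylene end with no other group on it. The step drawn here, read from left to right, is a 1,3-dipolar cycloaddition of a nitrile ylide to an alkene.

Where are the charges in the ylide? You can read them straight off the drawing: N1 bears the formal positive charge and C4 the formal negative charge. C5 is tied to N1 by a triple bond and has no other heavy-atom neighbour. So the ylide is a chain of three heavy atoms, C5, N1 and C4, and its two ends are the atoms that take up new bonds.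

Now turn to the alkene. Its carbon-carbon double bond runs between C6 and C8. The amide group is attached to C6 through its carbonyl carbon, and that carbon bears the oxygen and the amino group. No bond to either of those two atoms changes.

Which bonds must you draw anew? Two bonds form. C5-C6 joins the hydrogen-bearing end of the ylide to the amide-bearing carbon of the alkene, and C4-C8 joins the two methylene ends. C6-C8 drops to a single bond.

What is new in the product? You now have a five-membered ring of C5, C6, C8, C4 and N1, in which a carbon-nitrogen double bond links C5 and N1. The formal charges are gone, and C6 is a stereocentre bearing the amide group and one hydrogen.

Geometries from B3LYP-D3(BJ)/def2-SVP; on them electronic energies in the gas phase, barriers from the complex of the two partners. The two molecules first bind to a complex that lies 6.9 kcal/mol below them at B3LYP-D3(BJ)/def2-SVP; from the separated molecules the saddle point stands at 0.0 kcal/mol: the barriers here count from the complex, where the climb starts. One caution: in a basis of this size each partner borrows the other's basis functions once the two are close, which lowers the complex and the transition state by a few kcal/mol against the separated molecules (basis-set superposition). This step's barrier is 6.9 kcal/mol at B3LYP-D3(BJ)/def2-SVP and 7.9 kcal/mol at ωB97M-V/def2-TZVP: it moves by +1.0 kcal/mol. That move has a median of +1.3 kcal/mol in its class (193 steps computed alike) and runs from +0.5 kcal/mol to +1.9 kcal/mol in eight of ten: this step lies inside that span. A next step of this class computed alike: its barrier at B3LYP-D3(BJ)/def2-SVP plus the class's median, give or take 0.8 kcal/mol, is what to expect at ωB97M-V/def2-TZVP: it held in eight of ten or more of these steps. For this step too the sum came within the allowance: 8.2 kcal/mol, 0.3 kcal/mol from its barrier at ωB97M-V/def2-TZVP; without the median added the miss is 1.0 kcal/mol; this step is itself among the 193 steps counted.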